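Which bonds have to be broken and which made in `O=[C:1]1[O:4][CH2:7][CH:5]=[CH:9][C@@H:6]1c1ccoc1>>O=[C:1]=[O:4].c1cc(/[CH:6]=[CH:9]\[CH:5]=[CH2:7])co1`? The two that break are C6-C1 and C7-O4. No two atoms that stand apart in the reactant become bonded. Every other change lies between atoms that are already joined.

The step drawn here, read from left to right, is a retro-hetero-Diels-Alder loss of carbon dioxide from a 3,6-dihydro-2-pyranone to a diene.

What is the starting molecule? It is a six-membered ring of five carbons and one oxygen, and the ring holds an ester group and one carbon-carbon double bond. Going round the ring from the carbonyl carbon, C1 carries the carbonyl oxygen and is bonded to the ring oxygen O4. O4 is bonded to the methylene carbon C7, and C7 is bonded to C5. C5 is joined by the double bond to C9, C9 is bonded to C6, and C6 closes the ring at C1.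

What leaves, and what stays behind? C1 and O4 leave with the carbonyl oxygen as carbon dioxide, `O=C=O`. The four carbons C6, C9, C5 and C7 stay joined as an open chain, the diene `C=C/C=C\c1ccoc1`.

What becomes of the bonds that survive? C6-C9 rises to a double bond. C5-C7 rises to a double bond. C9-C5 drops to a single bond, so the one double bond of the ring gives way to two double bonds at the ends of the chain. O4-C1 rises to a double bond, and the departing fragment then has two carbon-oxygen double bonds.

What does the step carry at the reacting atoms? C6 bears a furan ring, joined through a furan carbon that is not bonded to the furan oxygen, and one hydrogen. C6 is also the stereocentre of the reactant, and it stands next to the carbonyl carbon C1 on one side and the alkene carbon C9 on the other. C7 bears two hydrogens and no other group, and its bond to the ring oxygen is one of the two that break. C5 and C9 bear one hydrogen each. In the diene the furan ring therefore stands on the end carbon C6, and the other end, C7, is a plain methylene end.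

Where on its path does the saddle point of this step lie, and where does that place the step among its like?

At B3LYP-D3(BJ)/def2-SVP in the gas phase: electronic energies, counted from the minimum at the reactant end of the path; a bond's progress is the share made of its change in Wiberg bond order between the path's two ends. The barrier comes to 39.7 kcal/mol, the reaction energy to -5.3 kcal/mol. The saddle point in numbers: C6-C1 1.83 Å (bond order 0.56) and C7-O4 2.12 Å (bond order 0.31). 54%: so far, on the mean, the two breaking bonds have come at the saddle point; over 409 steps of the class, computed alike, the median is 53%, and the middle eight tenths run from 50% to 56%: this step lies inside that span. Of these steps the half with a reaction energy of -0.4 kcal/mol or under has its saddle points at a median of 53%, the other half at 54%: within a point of each other: in this class the two halves do not part; this step is of the half with the lower reaction energies. Three classes, computed alike and ordered by their median reaction energies, each with that median and, behind it, the median of how far the bonds have come at its saddle points: a 1,3-dipolar cycloaddition of a nitrile imine to an alkene, 273 steps: -56.0 kcal/mol, 23%; a [3,3]-sigmatropic rearrangement of an allylic cyanate or thiocyanate to an isocyanate or isothiocyanate, 162 steps: -29.8 kcal/mol, 38%; this step's class, 409 steps: -0.4 kcal/mol, 53%. Over the steps of this step's class the bond in C6-C1's place is the further along at the saddle point in 0 of every 100, the one in C7-O4's place in 100; in 0 the two are level or no call can be made; in this step C7-O4 is the further along. In this step's class the bonds have come within 3 points of the class's median in eight of ten or more of the steps: so much to allow for on a next step of the class.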